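`C[Si:6](C)(C)[C@H:7]1[CH:3]=[CH:2][CH:5]=[C:4]1[N+](=O)[O-]`

Si6-C4 is the new bond, and Si6-C7 breaks. Read off the drawings, the trimethylsilyl group walks from C7 to C4, the neighbouring ring carbon that carries the nitro group, and `C[Si:6](C)(C)[C@H:7]1[CH:3]=[CH:2][CH:5]=[C:4]1[N+](=O)[O-]` turns into `C[Si:6](C)(C)[C:4]1([N+](=O)[O-])[CH:7]=[CH:3][CH:2]=[CH:5]1`. The carbon skeleton stays put: a five-membered ring goes in and a five-membered ring comes out, with two double bonds in it on each side. Those double bonds change places. C7-C3 rises to a double bond, and C5-C2 rises to a double bond. C4-C5 drops to a single bond, and C2-C3 drops to a single bond. C7 keeps its hydrogen, and C4 ends up holding both the silicon and the nitro group.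

Anyone planning to handle this compound wants to know what that walk costs. The saddle point of the silyl move and the minima on both sides were optimised at B3LYP-D3(BJ)/def2-SVP, and each other level here is a single point on those structures. Three things are open. How high does the silyl group have to climb to get across? How far apart do the levels put that height? And what energy separates the two sides of the step? The level is B3LYP-D3(BJ)/def2-SVP in the gas phase and the energies are given in electronic energy, unless something else is named; a barrier is counted from the reactant at its lowest located minimum.

Take the change of level to begin with. Going from B3LYP-D3(BJ)/def2-SVP to M06-2X/6-311+G(d,p)//B3LYP-D3(BJ)/def2-SVP, in electronic energy in the gas phase, lowers the barrier, counted from the reactant at its lowest located minimum, by 2.4 kcal/mol. The second single point uses another level again on those structures: going from B3LYP-D3(BJ)/def2-SVP to ωB97X-D/def2-SVP//B3LYP-D3(BJ)/def2-SVP, in electronic energy in the gas phase, moves the barrier, counted from the reactant at its lowest located minimum, by 0.3 kcal/mol, which counts as about the same.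

Now the barriers themselves. For the silyl group to pass from C7 to C4, keeping the structures of the saddle point and of the minima on both sides as B3LYP-D3(BJ)/def2-SVP gave them, the barrier in electronic energy above the reactant at its lowest located minimum in the gas phase is 15.8 kcal/mol at B3LYP-D3(BJ)/def2-SVP, 13.4 kcal/mol at M06-2X/6-311+G(d,p) and 16.1 kcal/mol at ωB97X-D/def2-SVP.

The two ends of the step remain, the silyl group on C7 against the silyl group on C4. The step carries a 4.6 kcal/mol reaction energy in electronic energy between the separate, relaxed molecules of the two sides at B3LYP-D3(BJ)/def2-SVP in the gas phase. Taken over to the next single point, it carries a 3.0 kcal/mol reaction energy in electronic energy between the separate, relaxed molecules of the two sides at M06-2X/6-311+G(d,p)//B3LYP-D3(BJ)/def2-SVP in the gas phase. The remaining single point gives a 4.2 kcal/mol reaction energy in electronic energy between the separate, relaxed molecules of the two sides at ωB97X-D/def2-SVP//B3LYP-D3(BJ)/def2-SVP in the gas phase.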